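Look at the bonds that have to be made and broken in `Br[C:9](=[CH2:4])[CH:2]=[O:3].CCO[CH:5]=[CH2:8]>>CCO[C@@H:5]1[O:3][CH:2]=[C:9](Br)[CH2:4][CH2:8]1`. As drawn, from left to right, this step is a hetero-Diels-Alder reaction of a heterodiene with an alkene.

Which molecule is which? On the left, `[CH2:4]=[C:9](Br)[CH:2]=[O:3]` is an aldehyde and the heterodiene, and its four atoms run O3, C2, C9, C4. O3 is double-bonded to C2, which carries one hydrogen. C2 is joined by a single bond to C9. C9 bears the bromine and is double-bonded to C4, a methylene end. Beside it stands `[CH2:8]=[CH:5]OCC`, ethyl vinyl ether, the alkene. Its double bond joins C5 and C8. C5 carries the ethoxy oxygen and one hydrogen, and C8 is a methylene end.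

What has to be made? C4-C8 forms, joining the two methylene ends, and O3-C5 forms, joining the aldehyde oxygen to the ether carbon. What has to be broken? As drawn, two bonds form and none breaks; the rest is a change of order. C2-O3 drops to a single bond, C4-C9 drops to a single bond, and C8-C5 drops to a single bond, while C9-C2 rises to a double bond.

And at the saddle point? There the reacting atoms C4, C9, C2, O3, C5 and C8 form a ring of six atoms, and the shape is exo.

What do you get? You get `CCO[C@H:5]1[CH2:8][CH2:4][C:9](Br)=[CH:2][O:3]1`, a six-membered ring with O3 in it. On its carbon-carbon double bond, C9 has the bromine and C2 a hydrogen. C5 now bears the ethoxy oxygen, O3, C8 and one hydrogen.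

The geometries come from B3LYP-D3(BJ)/def2-SVP; the barriers, electronic energies in the gas phase, count from the separated molecules. -6.2 kcal/mol: by so much this step's barrier moves from B3LYP/def2-SVP, 14.3 kcal/mol, to B3LYP-D3(BJ)/def2-SVP, 8.1 kcal/mol. Of its class 153 steps are computed alike: for them that move has a median of -7.4 kcal/mol, and eight of ten lie between -8.5 kcal/mol and -6.5 kcal/mol: this step lies over the upper end of that span. The barrier at B3LYP/def2-SVP with the class's median added came within 1.1 kcal/mol of the barrier at B3LYP-D3(BJ)/def2-SVP in eight of ten or more of these steps: allow for as much on a next step of the class. On this step itself 14.3 kcal/mol with the median added gives 6.9 kcal/mol, 1.2 kcal/mol from the 8.1 kcal/mol at B3LYP-D3(BJ)/def2-SVP: outside that allowance.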